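Student: I have this step, `CC(=O)N(C)[CH2:7][CH2:8][N+:9](C)(C)[O-:5]>>CC(=O)N(C)[CH:7]=[CH2:8].C[N:9](C)[OH:5]`. As drawn, from left to right, this step is a Cope elimination. Which bonds change here, and what do I allow for on its barrier between two kinds of calculation?

Tutor: H7-O5 has to form, and H7-C7 and C8-N9 have to break. The reactant `CC(=O)N(C)[CH2:7][CH2:8][N+:9](C)(C)[O-:5]` is one neutral molecule that holds two formal charges: N9 carries the plus and O5 the minus. N9 bears two methyl groups, O5 and C8. C8 is a methylene carbon joined to C7, a second methylene carbon, which bears H7 and one further hydrogen. C7 is also bonded to the amide nitrogen, and that nitrogen carries a methyl group and an acetyl group. O5 and H7 lie in the same molecule, linked through N9, C8 and C7. Two products leave the step. In `[CH2:8]=[CH:7]N(C)C(C)=O`, C7-C8 rises to a double bond, and the amide nitrogen now bears a vinyl group. In `C[N:9](C)[OH:5]`, the new H7-O5 bond gives a hydroxyl group on N9, which keeps its two methyl groups and is now a nitrogen without formal charge.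

Geometries from B3LYP-D3(BJ)/def2-SVP; on them electronic energies in the gas phase, barriers from the reactant at its lowest located minimum. 21.2 kcal/mol at B3LYP/def2-SVP, 22.4 kcal/mol at B3LYP-D3(BJ)/def2-SVP: this step's barrier moves by +1.2 kcal/mol between the two. Among the 58 steps of its class computed alike the median move is +0.6 kcal/mol; between -0.2 kcal/mol and +1.3 kcal/mol lie eight of ten: this step lies inside that span. The class moves by +0.6 kcal/mol in the median, by less than its allowance; on a single step the median may help or not; the barrier at B3LYP-D3(BJ)/def2-SVP of a next step computed alike is estimated by its barrier at B3LYP/def2-SVP with the class's median added, give or take 0.8 kcal/mol: the sum lay that near in eight of ten or more of the steps counted. With nothing added this step's barrier at B3LYP/def2-SVP lies 1.2 kcal/mol from the one at B3LYP-D3(BJ)/def2-SVP; the class's median brings it to 21.8 kcal/mol, which is 0.6 kcal/mol off: within the allowance. This step is one of the 58 steps counted. On the same geometries the more reliable ωB97M-V/def2-TZVP gives this step a barrier of 30.0 kcal/mol.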